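Student: How high is the barrier for moving a ring hydrogen from carbon to the neighbouring nitrogen in an amino-oxazole, and what can I say about it before I have a calculation of my own?

Tutor: Start with the drawings. The reactant is `Nc1ncco1`, a ring of five atoms that holds one oxygen and one nitrogen and carries an amino group on the carbon between them. With labels on the reacting atoms it is `Nc1oc[cH:2][n:5]1`. C2 is a ring carbon that bears the hydrogen H2, and its ring neighbour is the nitrogen N5, which has no hydrogen in the reactant. Now look at the product, `Nc1[o+]c[c-:2][nH:5]1`. The former H2 sits on N5, C2 is drawn with a negative formal charge, and the ring oxygen is drawn with a positive one. The ring atoms stay joined as they were, and the amino group is untouched. Two bonds change: C2-H2 breaks and N5-H2 forms. C2 and N5 are directly bonded, so the hydrogen passes between two adjacent atoms, and at the transition state the reacting atoms C2, H2 and N5 form a ring of three atoms.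

Where can a number come from when nothing has yet been worked out for this molecule? From other reactions with the same bond changes.

What makes these reactions one class: N5-H2 forms, and C2-H2 breaks; one reactant molecule; the data set of Grambow, Pattanaik and Green, computed anew at B3LYP-D3(BJ)/def2-SVP. Nothing else is shared by rule. The numbers of the class are counted over 52 of the reactions of this class from the data set of Grambow, Pattanaik and Green that we have computed anew, drawn by lot, each with a path of our own that joins its two ends.

Before the energies, one convention: energies are given in electronic energy at ωB97M-V/def2-TZVP//B3LYP-D3(BJ)/def2-SVP in the gas phase, unless something else is named, and a barrier is counted from the minimum at the reactant end of the path. The anchor is a median barrier of the class of 75.6 kcal/mol in electronic energy above the minimum at the reactant end of the path. It is a median of the set and is not this reaction's barrier.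

How close does that kind of number come to our case? Here the class card's estimate of 75.5 kcal/mol for the barrier in electronic energy above the minimum at the reactant end of the path at ωB97M-V/def2-TZVP//B3LYP-D3(BJ)/def2-SVP in the gas phase, made without this reaction, came out 12.5 kcal/mol too low. How reliable is such an estimate across the set itself? The test with each member left out in turn yields a mean absolute error of 7.1 kcal/mol for the card's own estimate of the barrier in electronic energy (the median of the other members), each member left out in turn, and for 25% of the members the left-out estimate lies within two kcal/mol of the calculated barrier.

Now the molecule's own energies. For the shift of H2 the calculation finds a barrier of 88.0 kcal/mol in electronic energy above the minimum at the reactant end of the path at ωB97M-V/def2-TZVP//B3LYP-D3(BJ)/def2-SVP in the gas phase. The product with its two formal charges comes with a reaction energy of 47.6 kcal/mol in electronic energy between the minima at the two ends of the path at ωB97M-V/def2-TZVP//B3LYP-D3(BJ)/def2-SVP in the gas phase. As for where the saddle point lies along the way, this is a central transition state.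

The geometry is left. How long are the two bonds to H2 at the saddle points of the set? For the forming bond the set has a median N5-H2 length of 1.18 Å at the transition states of the class and a 10th-percentile N5-H2 length of 1.14 Å. For the breaking bond the spread runs between a 10th-percentile C2-H2 length of 1.35 Å and a 90th-percentile C2-H2 length of 1.60 Å. Applied to our molecule, the class card's estimate of 1.19 Å for N5-H2 at the transition state, made without this reaction, came out 0.03 Å too long. Likewise, the class card's estimate of 1.39 Å for C2-H2 at the transition state, made without this reaction, came out 0.01 Å too long. The optimised saddle point of this reaction has N5-H2 at 1.16 Å and C2-H2 at 1.38 Å at the transition state.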